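`C/[N+:9]([CH2-:8])=[CH:6]\c1ccc(F)cc1.OC[C:3]#[CH:4]`

Five reacting atoms make up the ring in which the bonds change: C6, N9 and C8 of `C/[N+:9]([CH2-:8])=[CH:6]\c1ccc(F)cc1`, and C3 and C4 of `OC[C:3]#[CH:4]`. Look at what sits on them. N9 carries a methyl group and, as drawn, the formal plus charge. C6 carries the fluorophenyl ring and one hydrogen, and C8 is a methylene end with the formal minus charge. On the partner, C3 carries the hydroxymethyl group and C4 a hydrogen. Each end of the three-atom stretch can meet either alkyne carbon, and anyone planning this ring has to ask where the hydroxymethyl group ends up.

One way is `C/[N+:9]([CH2-:8])=[CH:6]\c1ccc(F)cc1.OC[C:3]#[CH:4]>>C[N:9]1[CH2:8][C:3](CO)=[CH:4][C@H:6]1c1ccc(F)cc1`. Here C6-C4 forms and C8-C3 forms, and the product is `C[N:9]1[CH2:8][C:3](CO)=[CH:4][C@H:6]1c1ccc(F)cc1`, with the hydroxymethyl group on the ring carbon joined to C8. This is the substituted carbon at unsubstituted carbon path. The other way is `C/[N+:9]([CH2-:8])=[CH:6]\c1ccc(F)cc1.OC[C:3]#[CH:4]>>C[N:9]1[CH2:8][CH:4]=[C:3](CO)[C@H:6]1c1ccc(F)cc1`. Here C6-C3 forms and C8-C4 forms, and the product is `C[N:9]1[CH2:8][CH:4]=[C:3](CO)[C@H:6]1c1ccc(F)cc1`, with the hydroxymethyl group on the ring carbon joined to C6. This is the substituted carbon at substituted carbon path. On both paths two bonds form, C6-N9 drops to a single bond, and C3-C4, a triple bond in the drawing, ends up a double bond.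

Three things are open. What do the new bonds look like at each transition state? How high is each barrier? Can the two paths be told apart?

Begin with the geometry of the path that joins C6 to C4, where the optimised structure has C6-C4 at 2.48 Å and C8-C3 at 2.49 Å at the transition state of the substituted carbon at unsubstituted carbon path. To say how much of each bond is there, a measure is needed: bond orders are Wiberg bond orders in the IAO basis, at B3LYP-D3(BJ)/def2-SVP. On this measure, C6-C4 stands at 17% of its change in bond order at the transition state of the substituted carbon at unsubstituted carbon path, and C8-C3 stands at 18% of its change in bond order.

Now the path that joins C6 to C3, where the optimised structure has C6-C3 at 2.58 Å and C8-C4 at 2.44 Å at the transition state of the substituted carbon at substituted carbon path. Here C6-C3 stands at 14% of its change in bond order, and C8-C4 stands at 19% of its change in bond order.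

Both paths start from the same two molecules, and that gives a common zero for the energies. Unless something else is named, barriers are counted from the separated molecules and given in electronic energy, in the gas phase, at ωB97M-V/def2-TZVP//B3LYP-D3(BJ)/def2-SVP. With that settled, the barriers can stand side by side: the barrier in electronic energy above the separated molecules at ωB97M-V/def2-TZVP//B3LYP-D3(BJ)/def2-SVP in the gas phase on the substituted carbon at unsubstituted carbon path, -3.1 kcal/mol, and that on the substituted carbon at substituted carbon path, -3.0 kcal/mol, are about the same. Put as a gap, the barrier in electronic energy above the separated molecules at ωB97M-V/def2-TZVP//B3LYP-D3(BJ)/def2-SVP in the gas phase of the substituted carbon at substituted carbon path and that of the substituted carbon at unsubstituted carbon path lie 0.1 kcal/mol apart, which counts as about the same. For the chemist with the isomer question, the calculation's verdict is this: the substituted carbon at unsubstituted carbon path and the substituted carbon at substituted carbon path lie too close to name a winner.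

What about the shapes of the two transition states, one question at a time? Are the two new bonds of equal length on the path to C6-C4? C6-C4 at the transition state of the substituted carbon at unsubstituted carbon path, 2.48 Å, and C8-C3, 2.49 Å, are about the same. And on its rival? C6-C3 at the transition state of the substituted carbon at substituted carbon path, 2.58 Å, is longer than C8-C4, 2.44 Å. Do the bond orders of the two new bonds part ways on the path to C6-C4? C8-C3 and C6-C4 are about equally far along at the transition state of the substituted carbon at unsubstituted carbon path. Where do the saddle points stand between the starting molecules and the ring? The transition state is early in both paths.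

What do the two products give against the starting molecules? The reaction energy in electronic energy between the separate, relaxed molecules of the two sides at ωB97M-V/def2-TZVP//B3LYP-D3(BJ)/def2-SVP in the gas phase on the substituted carbon at substituted carbon path, -92.1 kcal/mol, is lower than that on the substituted carbon at unsubstituted carbon path, -91.0 kcal/mol. And the barriers at the level of the geometries? The barrier in electronic energy above the separated molecules at B3LYP-D3(BJ)/def2-SVP in the gas phase on the substituted carbon at unsubstituted carbon path, -4.2 kcal/mol, and that on the substituted carbon at substituted carbon path, -4.7 kcal/mol, are about the same.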